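The drawing `C=C[N:4]=[N+:9]=[N-:6].c1coc([C:2]#[CH:7])c1>>C=C[n:4]1[n:9][n:6][c:2](-c2ccco2)[cH:7]1` places a vinyl group on N4 of the azide and a furan ring on C2 of the alkyne, attached through the ring carbon next to the furan oxygen. At the other end of the azide chain, N6 bears no group, and N9 between them carries the formal positive charge, with N6 carrying the formal negative one. At the other end of the triple bond, C7 bears a hydrogen. Two bonds form, N4-C7 and N6-C2. In the drawn product, N4, N9, N6, C2 and C7 make up a five-membered ring, and C7 stands between the nitrogen with the vinyl group and the carbon with the furan ring. The vinyl group and the furan ring keep their drawn bonds on both sides of the arrow, and the product as drawn has no formal charges.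

The step drawn here, read from left to right, is a 1,3-dipolar cycloaddition of an azide to an alkyne.

The saddle point and the minima on both sides were optimised at B3LYP-D3(BJ)/def2-SVP in the gas phase. Every other level below is a single point on those structures. This leaves three questions open. How high is the barrier at the level of the optimisation? What does each other level do to that barrier? And what reaction energy does each level give?

For all that follows, energies are given in electronic energy at B3LYP-D3(BJ)/def2-SVP in the gas phase and a barrier is counted from the separated molecules, unless something else is named. The comparison concerns this one saddle point and passes judgement on none of these levels. The shifts come ahead of the barriers themselves. For the first single point, going from B3LYP-D3(BJ)/def2-SVP to B3LYP/6-31G(d)//B3LYP-D3(BJ)/def2-SVP, in electronic energy in the gas phase, raises the barrier, counted from the separated molecules, by 4.1 kcal/mol. The second single point brings a different functional and a different basis set, and going from B3LYP-D3(BJ)/def2-SVP to M06-2X/6-311+G(d,p)//B3LYP-D3(BJ)/def2-SVP, in electronic energy in the gas phase, raises the barrier, counted from the separated molecules, by 6.1 kcal/mol. In the third single point the basis set stays that of the optimisation, and going from B3LYP-D3(BJ)/def2-SVP to ωB97X-D/def2-SVP//B3LYP-D3(BJ)/def2-SVP, in electronic energy in the gas phase, raises the barrier, counted from the separated molecules, by 4.3 kcal/mol.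

The barriers themselves now come in the same order of levels, with the level of the optimisation at the head. Keeping the structures of the saddle point and of the minima on both sides as B3LYP-D3(BJ)/def2-SVP gave them, the barrier in electronic energy above the separated molecules in the gas phase is 13.3 kcal/mol at B3LYP-D3(BJ)/def2-SVP, 17.4 kcal/mol at B3LYP/6-31G(d), 19.4 kcal/mol at M06-2X/6-311+G(d,p) and 17.6 kcal/mol at ωB97X-D/def2-SVP.

Now the reaction energies, in that same order. The calculation opens the series with a -73.8 kcal/mol reaction energy at B3LYP-D3(BJ)/def2-SVP in the gas phase, in electronic energy, between the separate, relaxed molecules of the two sides. Next comes a -70.5 kcal/mol reaction energy at B3LYP/6-31G(d)//B3LYP-D3(BJ)/def2-SVP in the gas phase, in electronic energy, between the separate, relaxed molecules of the two sides. A further single point yields a -73.5 kcal/mol reaction energy at M06-2X/6-311+G(d,p)//B3LYP-D3(BJ)/def2-SVP in the gas phase, in electronic energy, between the separate, relaxed molecules of the two sides. The series ends with a -80.4 kcal/mol reaction energy at ωB97X-D/def2-SVP//B3LYP-D3(BJ)/def2-SVP in the gas phase, in electronic energy, between the separate, relaxed molecules of the two sides.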